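`O=S(=O)(c1ccccc1)[CH:3]=[N+:9]=[N-:5].C/[CH:2]=[CH:1]\C=O`

Question: how high is the barrier of the step below, and how far does that number differ from level to level?

C3, the carbon of the diazo group, carries a phenylsulfonyl group and one hydrogen, and N9 and the terminal N5 stand next to it. In the other partner, C2 carries a methyl group and C1 a formyl group, and a double bond joins the two. The reaction as drawn is `O=S(=O)(c1ccccc1)[CH:3]=[N+:9]=[N-:5].C/[CH:2]=[CH:1]\C=O>>C[C@H:2]1[C@H:3](S(=O)(=O)c2ccccc2)[N:9]=[N:5][C@H:1]1C=O`. In the product, C3-C2 and N5-C1 are new bonds, and C1, C2, C3, N9 and N5 make up a five-membered ring. C3-N9 drops to a single bond, and C2-C1 drops to a single bond. The step drawn here, read from left to right, is a 1,3-dipolar cycloaddition of a diazo compound to an alkene.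

At the saddle point the reacting atoms form a ring of five atoms, and the carbonyl group on C1 is s-cis. That saddle point and the minima on both sides were optimised at B3LYP-D3(BJ)/def2-SVP, and every other level here is a single point on those structures. How high is the barrier at the level of the optimisation, and what energy separates the two sides? Unless something else is named, an energy here is an electronic energy at B3LYP-D3(BJ)/def2-SVP in the gas phase, and a barrier is counted from the separated molecules. The calculation arrives at a barrier in electronic energy above the separated molecules at B3LYP-D3(BJ)/def2-SVP in the gas phase that comes to 5.7 kcal/mol. Beside it stands a -33.0 kcal/mol reaction energy in electronic energy between the separate, relaxed molecules of the two sides at B3LYP-D3(BJ)/def2-SVP in the gas phase.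

What do the single points give? Begin with the level whose name differs from that of the optimisation by the dispersion suffix alone. For the step this yields a barrier in electronic energy above the separated molecules at B3LYP/def2-SVP//B3LYP-D3(BJ)/def2-SVP in the gas phase that comes to 15.3 kcal/mol. The two sides are then separated by a -23.9 kcal/mol reaction energy in electronic energy between the separate, relaxed molecules of the two sides at B3LYP/def2-SVP//B3LYP-D3(BJ)/def2-SVP in the gas phase. Going from B3LYP-D3(BJ)/def2-SVP to B3LYP/def2-SVP//B3LYP-D3(BJ)/def2-SVP, in electronic energy in the gas phase, raises the barrier, counted from the separated molecules, by 9.5 kcal/mol.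

Two levels come next, with one functional and two basis sets. The first of them brings a barrier in electronic energy above the separated molecules at M06-2X/6-31G(d)//B3LYP-D3(BJ)/def2-SVP in the gas phase that comes to 9.1 kcal/mol. With it comes a -41.2 kcal/mol reaction energy in electronic energy between the separate, relaxed molecules of the two sides at M06-2X/6-31G(d)//B3LYP-D3(BJ)/def2-SVP in the gas phase. Going from B3LYP-D3(BJ)/def2-SVP to M06-2X/6-31G(d)//B3LYP-D3(BJ)/def2-SVP, in electronic energy in the gas phase, raises the barrier, counted from the separated molecules, by 3.3 kcal/mol. The second basis set brings a barrier in electronic energy above the separated molecules at M06-2X/6-311+G(d,p)//B3LYP-D3(BJ)/def2-SVP in the gas phase that comes to 9.2 kcal/mol. Its counterpart for the two sides is a -39.1 kcal/mol reaction energy in electronic energy between the separate, relaxed molecules of the two sides at M06-2X/6-311+G(d,p)//B3LYP-D3(BJ)/def2-SVP in the gas phase. Going from B3LYP-D3(BJ)/def2-SVP to M06-2X/6-311+G(d,p)//B3LYP-D3(BJ)/def2-SVP, in electronic energy in the gas phase, raises the barrier, counted from the separated molecules, by 3.5 kcal/mol.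

The remaining two levels share a basis set and differ in functional. The calculation has a barrier in electronic energy above the separated molecules at PBE0-D3(BJ)/def2-TZVP//B3LYP-D3(BJ)/def2-SVP in the gas phase that comes to 9.0 kcal/mol. Alongside stands a -35.6 kcal/mol reaction energy in electronic energy between the separate, relaxed molecules of the two sides at PBE0-D3(BJ)/def2-TZVP//B3LYP-D3(BJ)/def2-SVP in the gas phase. Going from B3LYP-D3(BJ)/def2-SVP to PBE0-D3(BJ)/def2-TZVP//B3LYP-D3(BJ)/def2-SVP, in electronic energy in the gas phase, raises the barrier, counted from the separated molecules, by 3.2 kcal/mol. What of the final level? The step carries a barrier in electronic energy above the separated molecules at ωB97M-V/def2-TZVP//B3LYP-D3(BJ)/def2-SVP in the gas phase that comes to 11.9 kcal/mol. For the two sides there is a -37.0 kcal/mol reaction energy in electronic energy between the separate, relaxed molecules of the two sides at ωB97M-V/def2-TZVP//B3LYP-D3(BJ)/def2-SVP in the gas phase. Going from B3LYP-D3(BJ)/def2-SVP to ωB97M-V/def2-TZVP//B3LYP-D3(BJ)/def2-SVP, in electronic energy in the gas phase, raises the barrier, counted from the separated molecules, by 6.2 kcal/mol.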